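`COC(=O)[C@H:2]1[CH:7]=[CH:6][CH:3]=[CH:4]1>>COC(=O)[C:2]1=[CH:7][CH:6]=[CH:3][CH2:4]1`

`FC(F)(F)[C@@H:2]1[CH:7]=[CH:6][CH:3]=[CH:4]1>>FC(F)(F)[C:2]1=[CH:7][CH:6]=[CH:3][CH2:4]1`

Read from left to right, both reactions drawn here are of one class: each is a [1,5]-sigmatropic hydrogen shift.

The methoxycarbonyl member and the trifluoromethyl member share one core, a cyclopentadiene ring of five carbons carrying a single group. In each starting material, C2 is the saturated ring carbon: it holds H2 and the group, and it is bonded to C7 and C4. The drawn double bonds are C7-C6 and C3-C4. The same bonds change in both reactions: H2-C4 forms and H2-C2 breaks. C2-C7 rises to a double bond, C6-C3 rises to a double bond, C7-C6 drops to a single bond and C3-C4 drops to a single bond. The one change between the members is the group on C2, methoxycarbonyl in one and trifluoromethyl in the other. It sits directly on a reacting atom, the carbon that gives up H2. Each product is another cyclopentadiene, with C4 as its methylene carbon and the group on the double-bonded C2.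

At 1.0 kcal/mol or less a gap counts as too close to call; for either member a barrier is the height above the reactant at its lowest located minimum; the kind of energy and the medium stay the same throughout: electronic energy, in the gas phase; the energies at both levels rest on the geometries optimised at B3LYP-D3(BJ)/def2-SVP.

At B3LYP-D3(BJ)/def2-SVP the barrier is 21.2 kcal/mol for the methoxycarbonyl member and 27.1 kcal/mol for the trifluoromethyl member: the two lie 5.9 kcal/mol apart, and the methoxycarbonyl member has the lower barrier.

At ωB97M-V/def2-TZVP one finds a barrier of 22.5 kcal/mol for the methoxycarbonyl member and of 28.0 kcal/mol for the trifluoromethyl member, a gap of 5.5 kcal/mol with the methoxycarbonyl member as the lower.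

From B3LYP-D3(BJ)/def2-SVP to ωB97M-V/def2-TZVP the methoxycarbonyl member's barrier moves by +1.3 kcal/mol and the trifluoromethyl member's by +0.9 kcal/mol; with its sign, as the trifluoromethyl member's barrier less the methoxycarbonyl member's, the gap reads +5.9 kcal/mol and then +5.5 kcal/mol: a move of 0.4 kcal/mol.

Over 146 counted pairs, made of 105 reactions of this class, the median size of a barrier's move is 2.5 kcal/mol, that of a gap's move 0.6 kcal/mol; 0.9 kcal/mol or less is the move of eight gaps in ten; where the gap is called at B3LYP-D3(BJ)/def2-SVP, in 58 pairs, the order holds at ωB97M-V/def2-TZVP in 43, turns in none and is too close to call in 15; the count takes in this pair too.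

As for a further pair of this class, the gap at B3LYP-D3(BJ)/def2-SVP carries over to ωB97M-V/def2-TZVP as it is, within 0.9 kcal/mol in eight cases of ten; against a gap's 0.6 kcal/mol, a barrier's own median move is 2.5 kcal/mol: twice as much or more; these numbers leave aside how near either level comes to the truth.

This pair's gap moves by 0.4 kcal/mol, within the allowance of 0.9 kcal/mol; the methoxycarbonyl member has the lower barrier at B3LYP-D3(BJ)/def2-SVP and at ωB97M-V/def2-TZVP alike: the order holds.

How often such an estimate holds was counted on some computed cases of the class; for further cases it may hold less often.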